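Start with the groups around the reacting atoms. In `CS[c:4]1o[cH:9][cH:6][cH:8]1` the ring carbon C4 carries a methylthio group and is bonded to the ring oxygen, as is C9 at the other end of the four-carbon chain. In `C/[CH:7]=[CH:1]/C#N` the cyano group sits on C1 and a methyl group on C7.

Which bonds must change to reach `CS[C@@:4]12O[C@@H:9]([CH:6]=[CH:8]1)[C@@H:7](C)[C@@H:1]2C#N`? C4-C1 forms and C9-C7 forms. C8-C6 rises to a double bond, while C4-C8, C6-C9 and C1-C7 each drop to a single bond. The reacting atoms form a ring of six atoms at the transition state, which is exo, and the ring oxygen ends as a bridge of one atom between C4 and C9.

How high should the barrier be? The forecaster reasoned that the cyano group makes the alkene electron-poor and that the methylthio group enriches the ring. It thought this pairing of C4 with C1 should bring the barrier down somewhat. The forecaster argued that the methyl group on C7 would push it back up again.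

How much energy should be released? The forecaster reasoned that two new single bonds would be paid for by the loss of the ring's cyclic stabilisation and by the cost of the bridged bicycle. It expected the methyl group to trim the release further.

A convention comes before any energy: what follows is electronic energy at ωB97M-V/def2-TZVP on geometries from B3LYP-D3(BJ)/def2-SVP in the gas phase wherever nothing else is named, with each barrier counted from the separated molecules.

For the climb to the saddle point, the blind forecast of 21.5 kcal/mol for the barrier in electronic energy above the separated molecules at ωB97M-V/def2-TZVP//B3LYP-D3(BJ)/def2-SVP in the gas phase lies 0.6 kcal/mol over the calculated value and counts as a hit.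

The blind forecast of -11.0 kcal/mol for the reaction energy in electronic energy between the separate, relaxed molecules of the two sides at ωB97M-V/def2-TZVP//B3LYP-D3(BJ)/def2-SVP in the gas phase lies 0.4 kcal/mol over the calculated value and counts as a hit.

What do other levels make of the same structures? Keeping the structures of the saddle point and of the minima on both sides as B3LYP-D3(BJ)/def2-SVP gave them, the barrier in electronic energy above the separated molecules in the gas phase is 14.7 kcal/mol at B3LYP-D3(BJ)/def2-SVP, 25.9 kcal/mol at B3LYP/6-31G(d), 18.8 kcal/mol at B3LYP-D3(BJ)/def2-TZVP, 18.5 kcal/mol at ωB97X-D/def2-SVP and 20.9 kcal/mol at ωB97M-V/def2-TZVP.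

Seen as shifts against the level of the geometry, going from B3LYP-D3(BJ)/def2-SVP to B3LYP/6-31G(d)//B3LYP-D3(BJ)/def2-SVP, in electronic energy in the gas phase, raises the barrier, counted from the separated molecules, by 11.2 kcal/mol. With the triple-zeta basis, going from B3LYP-D3(BJ)/def2-SVP to B3LYP-D3(BJ)/def2-TZVP//B3LYP-D3(BJ)/def2-SVP, in electronic energy in the gas phase, raises the barrier, counted from the separated molecules, by 4.2 kcal/mol. With the other functional, going from B3LYP-D3(BJ)/def2-SVP to ωB97X-D/def2-SVP//B3LYP-D3(BJ)/def2-SVP, in electronic energy in the gas phase, raises the barrier, counted from the separated molecules, by 3.9 kcal/mol.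

What does a surrounding medium do? Going from the gas phase to the SMD (solvation model based on density) continuum model of toluene at B3LYP-D3(BJ)/def2-SVP, in electronic energy, moves the barrier, counted from the separated molecules, by 0.5 kcal/mol, which counts as about the same. For acetonitrile, going from the gas phase to the SMD (solvation model based on density) continuum model of acetonitrile at B3LYP-D3(BJ)/def2-SVP, in electronic energy, moves the barrier, counted from the separated molecules, by 0.3 kcal/mol, which counts as about the same.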